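At the reactant end of the path, before any bond has started to change, stands the open-chain molecule `C=C[CH-][N+](=C)COC(C)=O`, and the whole change as drawn, with labels on the reacting atoms, is `CC(=O)OC[N+:4]([CH-:1][CH:2]=[CH2:7])=[CH2:8]>>CC(=O)OC[N:4]1[CH:1]=[CH:2][CH2:7][CH2:8]1`. The step drawn here, read from left to right, is a 1,5-electrocyclisation of a C-vinyl azomethine ylide.

In the reactant a chain of five atoms runs C8, N4, C1, C2, C7. C8 is a methylene end, joined to N4 by a double bond. N4 carries the formal positive charge and has three neighbours: C8, C1 and the methylene carbon of an acetoxymethyl group. C1 carries the formal negative charge and one hydrogen, and single bonds join it to N4 and to C2. C2 carries one hydrogen and is joined by a double bond to C7, the second methylene end. The vinyl group on C1 consists of C2 and C7.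

The substitution of this chain can be read atom by atom. C8 and C7 each bear two hydrogens and nothing else beyond their neighbours in the chain. C1 and C2 each bear one hydrogen. The one substituent on the five atoms stands on N4: a methylene group linked through oxygen to an acetyl group, with the ester carbonyl carbon three bonds from N4.

Comparing the two drawings gives the bonds that change. The two methylene ends meet, and the new bond C8-C7 forms. N4-C8 drops to a single bond. C2-C7 drops to a single bond. C1-C2 rises to a double bond. These are four changes in all, of which one is a new bond and three are changes of order.

The product is `CC(=O)OC[N:4]1[CH:1]=[CH:2][CH2:7][CH2:8]1`, neutral as drawn, with the formal charges of N4 and C1 gone. It holds a five-membered ring of N4, C1, C2, C7 and C8. The ring double bond joins C1 and C2, and C7 and C8 are now two adjacent methylene groups of the ring. Each of the five atoms carries the same number of hydrogens as in the reactant, and the acetoxymethyl group stands on N4 at both ends of the path.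

At B3LYP-D3(BJ)/def2-SVP in the gas phase: electronic energies, counted from the minimum at the reactant end of the path; a bond's progress is the share made of its change in Wiberg bond order between the path's two ends. The barrier comes to 9.4 kcal/mol, the reaction energy to -42.4 kcal/mol. At the saddle point C8-C7 measures 2.50 Å (bond order 0.44). The forming bond has come 31% of its way at the saddle point; the 95 steps of its class computed alike show a median of 31%, eight of ten between 30% and 33%: this step lies at that median. Halved at the median of their reaction energies, -40.9 kcal/mol, these steps show a median of 31% at the saddle points of the more downhill half and of 32% in the other half: within a point of each other: in this class the two halves do not part; this step is of the more downhill half. Three classes computed alike, in the order of their median reaction energies, each with that median and with the median of how far the bonds have come at its saddle points: this step's own class, 95 steps: -40.9 kcal/mol, 31%; 1,479 steps of the kind a 1,3-dipolar cycloaddition of a nitrile oxide to an alkene: -34.6 kcal/mol, 26%; 183 steps of the kind a 1,5-shift of an acyl group between the two oxygens of an enol ester of a 1,3-dicarbonyl compound: +0.3 kcal/mol, 50%. In this step's class the bonds have come within 2 points of the class's median in eight of ten or more of the steps: so much to allow for on a next step of the class. At the more reliable ωB97M-V/def2-TZVP the median reaction energy for the 1,3-dipolar cycloaddition of a nitrile oxide to an alkene would be about -45 kcal/mol in place of -34.6 kcal/mol.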